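In the reactant `F[C:6]1=[CH:7][C@H:8]2O[C@@H:1]1[CH:9]=[CH:3]2`, fluorine is the one substituent other than hydrogen, and it sits on C6, while C7, the partner of C6 in a drawn double bond, bears a hydrogen. C6 is attached to the bridgehead C1 and C7 to the bridgehead C8. Each bridgehead carries one hydrogen and one bond to the bridging oxygen, and both are stereocentres as drawn. A second two-carbon bridge runs from C8 through C3 and C9 to C1; its double bond, C3-C9, has one hydrogen on each carbon and no substituent. The reaction as drawn is `F[C:6]1=[CH:7][C@H:8]2O[C@@H:1]1[CH:9]=[CH:3]2>>F[C:6]#[CH:7].o1[cH:8][cH:3][cH:9][cH:1]1`. As drawn, from left to right, this step is a retro-Diels-Alder loss of an alkyne from a 7-oxanorbornadiene to a furan.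

Two bonds break, and each joins a bridgehead to the fluorinated bridge: C8-C7 at the hydrogen-bearing carbon and C1-C6 at the fluorine-bearing carbon. No bond forms between atoms that are apart in the reactant; every remaining change is one of bond order between atoms already joined. The C6 and C7 unit departs as `[CH:7]#[C:6]F`, where C6-C7 rises to a triple bond, with fluorine on C6 and hydrogen on C7. What remains is `o1[cH:8][cH:3][cH:9][cH:1]1`, a five-membered ring closed through the former bridging oxygen. In it C8-C3 and C9-C1 rise to double bonds, C3-C9 drops to a single bond, and C1, C3, C8 and C9 each bear one hydrogen. On geometries from B3LYP-D3(BJ)/def2-SVP throughout: electronic energies in the gas phase, with barriers from the reactant at its lowest located minimum. From M06-2X/def2-TZVP to ωB97M-V/def2-TZVP this step's barrier goes from 45.9 kcal/mol to 50.0 kcal/mol: by +4.1 kcal/mol. That move has a median of +3.8 kcal/mol in its class (153 steps computed alike) and runs from +3.4 kcal/mol to +4.3 kcal/mol in eight of ten: this step lies inside that span. A next step of this class computed alike: its barrier at M06-2X/def2-TZVP plus the class's median, give or take 0.5 kcal/mol, is what to expect at ωB97M-V/def2-TZVP: it held in eight of ten or more of these steps. For this step too the sum came within the allowance: 49.7 kcal/mol, 0.3 kcal/mol from its barrier at ωB97M-V/def2-TZVP.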